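The reaction `FC(F)(F)[C:7]#[N+:9][O-:1].FC(F)[C:5]1=[CH:3]CCCC1>>FC(F)[C@:5]12CCCC[C@H:3]1[O:1][N:9]=[C:7]2C(F)(F)F` calls for two new bonds, C7-C5 and O1-C3. No bond drawn here breaks: C7-N9 drops to a double bond and C5-C3 drops to a single bond. The step drawn here, read from left to right, is a 1,3-dipolar cycloaddition of a nitrile oxide to an alkene. Partner A is `[O-:1][N+:9]#[C:7]C(F)(F)F`, which bears O1, C7 and N9, and partner B is `FC(F)[C:5]1=[CH:3]CCCC1`, which bears C3 and C5. A trifluoromethyl group stands on C7, at the carbon end of the chain O1, N9, C7. A difluoromethyl group stands on C5, a member of the six-membered carbon ring, whereas C3 carries one hydrogen. Closing both new bonds builds a ring of five atoms, O1, N9, C7, C5 and C3, fused to the carbon ring at C5-C3. The drawing leaves several questions open. What do the new bonds look like at the saddle point, which partner gives up electrons, and what does the climb cost?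

How long are the two new bonds at the saddle point? The optimised structure has C7-C5 at 2.23 Å and O1-C3 at 2.41 Å at the transition state, and the closed ring then has C7-C5 at 1.52 Å at the product end of the path and O1-C3 at 1.46 Å. For the electronic picture, by bond order is meant the Wiberg bond order in the IAO basis, by charge the IAO charge, at B3LYP-D3(BJ)/def2-SVP. How far has each new bond come? The bond order of C7-C5 at the transition state, 0.29, is larger than that of O1-C3, 0.21. C7-C5 has covered 30% of the way to its product bond order at the transition state, and O1-C3 has covered 23% of the way to its product bond order. On average the two forming bonds stand at 26% of their change in bond order, and the transition state is early. Inside the partners, the same structure has a C7-N9 bond order of 2.06 at the transition state, a C5-C3 bond order of 1.56 and an O1-N9 bond order of 1.46. Along the reaction coordinate, the path runs in one stage, with a synchronicity of 0.87 at the transition state.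

Which partner hands over electrons on the way up? Partner B has given up 0.10 e of charge at the transition state, and partner A has taken up 0.10 e of charge at the transition state.

How high is the climb? Here the level is ωB97M-V/def2-TZVP//B3LYP-D3(BJ)/def2-SVP in the gas phase, energies are told in electronic energy and a barrier is measured from the complex of the two partners, save where something else is named. The calculation gives a 17.7 kcal/mol barrier in electronic energy above the complex of the two partners at ωB97M-V/def2-TZVP//B3LYP-D3(BJ)/def2-SVP in the gas phase. What does bending each partner into shape cost? The electronic distortion energy of partner B at B3LYP-D3(BJ)/def2-SVP in the gas phase, 7.7 kcal/mol, is smaller than that of partner A, 19.5 kcal/mol. Set against these costs stands an electronic interaction energy of -19.5 kcal/mol between the two distorted partners at the transition state at B3LYP-D3(BJ)/def2-SVP in the gas phase. Where does the step end? The path closes with a reaction energy of -50.3 kcal/mol in electronic energy between the minima at the two ends of the path at ωB97M-V/def2-TZVP//B3LYP-D3(BJ)/def2-SVP in the gas phase.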